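`CO[C@@H:1]1[CH:8]=[CH:9][O:4]1`

Start with what sits on the reacting atoms. C1 carries a methoxy group and one hydrogen, and it is bonded to the ring oxygen O4 and to C8. C8 and C9 each carry one hydrogen and share the one double bond of the ring, and C9 is bonded back to O4. That makes a four-membered ring of three carbons and one oxygen. C1 is the ring carbon with two oxygens on it, the methoxy oxygen and O4, and it is the stereocentre of the reactant as drawn.

The step as drawn is `CO[C@@H:1]1[CH:8]=[CH:9][O:4]1>>CO/[CH:1]=[CH:8]/[CH:9]=[O:4]`. Read from left to right, the ring is gone and an open chain stands in its place. The methoxy group is still on C1, which is now one end of a carbon-carbon double bond. The other end of that double bond, C8, carries C9, now an aldehyde carbon with O4 as its carbonyl oxygen.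

Walk round the ring and every one of its four bonds changes. O4-C1 breaks, and it is the one bond that breaks outright. C8-C1 rises to a double bond. O4-C9 rises to a double bond as well. C9-C8 drops to a single bond. The product as drawn has two double bonds where the reactant has one. The bonds of the methoxy group stay as they are, and every hydrogen stays on its carbon. C1 is no stereocentre in the product, and the C8-C1 double bond is drawn trans, with the methoxy group and C9 across it.

All of this is one ring opening, with one saddle point between the ring and the chain. How high is that pass?

Each number in a solvent rests on single points at the gas-phase geometries, in electronic energy at B3LYP-D3(BJ)/def2-SVP, and is set against the gas phase; the barrier is counted from the minimum at the reactant end of the path; up to 0.5 kcal/mol counts as about the same.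

In the calculation the ring opening has a barrier of 10.3 kcal/mol in the gas phase.

In the conductor-like model acetonitrile lowers the barrier by 2.0 kcal/mol and toluene lowers it by 1.1 kcal/mol.

In SMD acetonitrile lowers the barrier by 1.6 kcal/mol and toluene lowers it by 0.8 kcal/mol.

For each solvent the two continuum models, the conductor-like one and SMD, give barriers within 0.5 kcal/mol of each other.

The charges are IAO charges.

The labelled atoms are the four ring atoms C1, C8, C9 and O4 as drawn: O4-C1 breaks, C8-C1 and O4-C9 rise to double bonds, and C9-C8 drops to a single bond.

At the transition state the labelled atoms bear 0.19 e more charge, signs aside, than at the reactant end of the path.

Take 100 steps computed alike whose labelled atoms bear over 0.10 e more charge, signs aside, at the transition state: acetonitrile in the conductor-like model lowers the barrier in 64 of them, leaves it about the same in 21 and raises it in 15; this step is among the 64 with the lower barrier; in SMD acetonitrile lowers this step's barrier.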